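Two ketene partners with one substituent each, and the first thing to check is where those substituents sit. The drawing is `C[CH:8]=[C:3]=O.FC(F)(F)C=[C:1]=[O:5]>>C[C@@H:8]1[C:3](=O)[O:5]/[C:1]1=C/C(F)(F)F`. In `C[CH:8]=[C:3]=O` the methyl group and a hydrogen sit on C8, and C8 is double-bonded to C3, the central carbon of that ketene, which in turn carries a terminal oxygen. In `FC(F)(F)C=[C:1]=[O:5]` the labelled atoms are the central carbon C1 and its oxygen O5; the trifluoromethyl group sits one carbon away from C1, on the carbon at the other end of the ketene unit. So one partner offers its substituted end and its central carbon, the other its central carbon and its oxygen.

The step drawn here, read from left to right, is a [2+2] cycloaddition of two ketenes to a 4-alkylidene beta-lactone (the diketene type).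

The right-hand side is `C[C@@H:8]1[C:3](=O)[O:5]/[C:1]1=C/C(F)(F)F`. That molecule holds a four-membered ring. The ring atoms are C8, C3, O5 and C1. C8 still bears its methyl group and hydrogen, C3 still bears its oxygen, now as a ring carbonyl, and C1 is double-bonded to a carbon outside the ring, the one bearing the trifluoromethyl group. As a list of changes: C8-C1 forms as a new bond, C3-O5 forms as a new bond, C8-C3 drops to a single bond, and C1-O5 drops to a single bond.

A drawing of start and finish leaves several things open. How high is the climb from the complex of the two partners? Where along the path does the transition state lie? Do the two new bonds grow together, or one after the other?

Before the path itself, two notes for reading it. The level is B3LYP-D3(BJ)/def2-SVP in the gas phase and the energies are given in electronic energy, unless something else is named; a barrier is counted from the complex of the two partners. The bond orders are of Wiberg's kind, in the IAO basis.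

On the path, the pairs of atoms to watch are C8 with C1 and C3 with O5, the two pairs that have to end up bonded. At 1% of the stretch of the path in which the bonds change the electronic energy at B3LYP-D3(BJ)/def2-SVP in the gas phase is 6.0 kcal/mol above the complex of the two partners, with C8-C1 at 2.53 Å (bond order 0.09), C3-O5 at 2.86 Å (0.01).

The next thing to look for is the top of the climb. The transition state comes at 48% of the stretch of the path in which the bonds change, and judged by how far the bond changes have come, the transition state is central. What does the profile look like as a whole? The path has a single stage. For anyone planning a reaction, the height is the figure to read. The step has a barrier of 16.0 kcal/mol in electronic energy above the complex of the two partners at B3LYP-D3(BJ)/def2-SVP in the gas phase. Beside it stands a barrier of 14.8 kcal/mol in electronic energy above the complex of the two partners at ωB97M-V/def2-TZVP//B3LYP-D3(BJ)/def2-SVP in the gas phase.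

Now the question of the two new bonds. Along the path C8-C1 changes before C3-O5. To put positions on that, C8-C1 reaches half of its change at 34% of the stretch of the path in which the bonds change, and C3-O5 reaches half of its change at 72% of that stretch. And where do the two stand at the top of the climb? C8-C1 is further along than C3-O5 at the transition state.

Back to the atoms: the same two pairs, C8 with C1 and C3 with O5, are worth a second look at the next point along the path. At 49% of the stretch of the path in which the bonds change the electronic energy at B3LYP-D3(BJ)/def2-SVP in the gas phase is 16.0 kcal/mol above the complex of the two partners, with C8-C1 at 1.64 Å (bond order 0.75), C3-O5 at 2.37 Å (0.13). At 49% of that stretch the path is not yet at its end: the energy there lies 42.6 kcal/mol above the minimum at the product end of the path. The step has a reaction energy of -26.6 kcal/mol in electronic energy between the minima at the two ends of the path at B3LYP-D3(BJ)/def2-SVP in the gas phase.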